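`c1ccc([C:9]#[N+:7][CH2-:2])cc1.[CH2:3]=[CH2:4]`

Exam question: for the step drawn here, which bonds change between which atoms, and what margin belongs on a further step of its class? A phenyl ring sits on C9 in the reaction as drawn, `c1ccc([C:9]#[N+:7][CH2-:2])cc1.[CH2:3]=[CH2:4]>>c1ccc([C:9]2=[N:7][CH2:2][CH2:4][CH2:3]2)cc1`. The step drawn here, read from left to right, is a 1,3-dipolar cycloaddition of a nitrile ylide to an alkene. The nitrile ylide `[CH2-:2][N+:7]#[C:9]c1ccccc1` is a chain of three atoms, C9, N7 and C2. C9 carries the phenyl ring and is joined to N7 by a triple bond. N7 stands in the middle of the chain and bears a formal positive charge. C2 is a methylene end with a formal negative charge. The alkene `[CH2:3]=[CH2:4]` is ethene: C3 and C4 are two methylene ends joined by a double bond, and hydrogen is the only substituent on either carbon. C9 and C2 are the ends of the chain, and these two atoms take up the alkene, while N7 takes no new bond. Two bonds form between the partners: C9-C3 and C2-C4. C3-C4 drops to a single bond. The product `c1ccc([C:9]2=[N:7][CH2:2][CH2:4][CH2:3]2)cc1` holds a new five-membered ring of C9, N7, C2, C4 and C3. In it C9 bears the phenyl ring and a double bond to N7, N7 has no formal charge, and C2, C3 and C4 are methylene groups. The two barriers told here count from the separated molecules; in this class two molecules meet at the saddle point; all at B3LYP-D3(BJ)/def2-SVP, geometries and harmonic frequencies too, as ideal gases at 298.15 K and 1 atm each. Three terms lead from the electronic barrier to the free energy of activation: zero-point energy, thermal enthalpy, and minus the temperature times the entropy, each as a change. In electronic energy the barrier is 2.2 kcal/mol, in free energy 14.3 kcal/mol: this step's correction comes to +12.1 kcal/mol. By itself the entropy term is +11.3 kcal/mol: two molecules that moved freely are one unit at the saddle point, and that motion is now vibration. 111 steps of the class are counted: their median correction is +13.1 kcal/mol, and four of five run from +12.6 kcal/mol to +13.8 kcal/mol; this step's correction lies under that range. An estimate for a further step of the class: its electronic barrier and 13.1 kcal/mol on top, give or take 0.7 kcal/mol; at least four counted steps in five bear that out. The rule's answer for this step is 15.3 kcal/mol, the calculated barrier 14.3 kcal/mol; they part by 1.0 kcal/mol: outside the margin.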